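Which bonds have to be made and broken when methanol passes two hydrogens to this aldehyde, and what can be said of the barrier of that step?

Let us read the bonds off the reaction as drawn: `[CH3:4][OH:9].CC(C)OC[CH:8]=[O:6]>>[CH2:4]=[O:9].CC(C)OC[CH2:8][OH:6]`.

As drawn, from left to right, this step is an uncatalysed transfer of two hydrogens from an alcohol to a carbonyl group.

Two bonds have to be made, H4-C8 and H9-O6. Two bonds have to be broken, H4-C4 and O9-H9. Take the alcohol on the left-hand side. It is methanol: one carbon, C4, bearing three hydrogens and the oxygen O9, and O9 bears H9. Of the three hydrogens on C4, H4 is the one that changes partner; no bond to the other two changes.

The second molecule is an aldehyde. Its carbonyl carbon C8 bears one hydrogen, is double-bonded to O6, and is joined to a methylene carbon. That methylene carbon bears an ether oxygen, and the ether oxygen bears an isopropyl group, a central carbon with two methyl groups. No bond in the methylene or isopropyl part changes. Neither molecule holds a ring, and neither bears a formal charge.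

The pairing runs carbon to carbon and oxygen to oxygen: H4 goes from C4 to C8, and H9 goes from O9 to O6. C4-O9 rises to a double bond, and C8-O6 drops to a single bond.

What is new on the right is formaldehyde, in which C4 bears two hydrogens and a double bond to O9, and an alcohol, in which C8 bears the former H4 beside its own hydrogen and O6 bears the former H9, with the isopropyl ether end as it was.

B3LYP-D3(BJ)/def2-SVP for energies, geometries and harmonic frequencies alike, ideal gases at 298.15 K and 1 atm each; in this class two molecules meet at the saddle point, and barriers count from the separated molecules. From electronic to Gibbs free energy a barrier adds three changes: zero-point energy, thermal enthalpy, and entropy times minus the temperature. In electronic energy 19.5 kcal/mol, in free energy 28.6 kcal/mol: this reaction's correction comes to +9.1 kcal/mol. Two molecules become one unit at the saddle point, so free motion turns into vibration: the entropy term alone comes to +12.3 kcal/mol. Four in five of 91 counted reactions of the class show a correction from +8.9 kcal/mol to +10.4 kcal/mol, median +9.7 kcal/mol; here it lies inside that range. For a further reaction of the class: its electronic barrier plus 9.7 kcal/mol, margin 0.8 kcal/mol: enough in at least four of five counted reactions. This reaction's own sum, 29.2 kcal/mol, misses the computed 28.6 kcal/mol by 0.6 kcal/mol: inside the margin. This step's electronic barrier is better taken from ωB97M-V/def2-TZVP, which on the same geometries gives 28.4 kcal/mol.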